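How high is the barrier of this step, and how near can someone get who sees only the structures?

Let us begin with what the forecaster had in front of it. It saw the structures, the bonds that change, the level and the medium, and it saw no number of the calculation. The reaction as drawn is `c12c(n(c(-c3occc3)n1)C)[n:8]cnc2NC(=O)Nc1ccc(cc1)C.[CH3:6][Br:1]>>Cn1c2[n+:8](cnc(c2nc1-c1ccco1)NC(Nc1ccc(cc1)C)=O)[CH3:6].[Br-:1]`. The change drawn is a halide displacement at carbon by a pyridine-type ring nitrogen. On the left stand two neutral molecules, the substrate and the bromomethane. On the right stand a cation with a methyl group on N8 and a bromide ion. N8-C6 forms and C6-Br1 breaks.

The forecaster reasoned that a cation and an anion coming from neutral molecules would mean heavy charge separation at the transition state. It reasoned that this should make the step strongly uphill. It expected bromide as the leaving group to moderate the cost somewhat. The forecaster thought the electron-poor ring and the second ring nitrogen would weaken N8 as an attacker. It thought the fused five-membered ring would give some push back. It expected the methyl group on the neighbouring ring nitrogen to raise the barrier slightly. The forecaster argued that the large substrate would spread the developing positive charge. From this balance it expected a moderate barrier. It also expected a stretched carbon-bromine bond and a fairly short forming bond at the transition state.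

Now for the calculation. The geometries and energies were taken from the neural network potential OrbMol v2. The measure is gas-phase electronic energy, from the isolated molecules, unless said otherwise.

The height of the step comes first, and the calculation arrives at a barrier that comes to 31.6 kcal/mol. The blind forecast of 25.0 kcal/mol for the barrier proved 6.6 kcal/mol too low. A single starting conformer stands behind the barrier.

Next comes the geometry of the saddle point, where the three reacting atoms show an angle N8-C6-Br1 of 178° in the transition state. Wiberg bond orders and charges were taken from GFN2-xTB. The transition state has N8-C6 with a bond order of 0.39 at the saddle point and C6-Br1 with a bond order of 0.54. On the two partners, the substrate has given up charge at the transition state, and the bromomethane has taken up charge at the saddle point.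

Now the lengths. The product has N8-C6 of length 1.47 Å at the path's product end, and the optimised transition state has N8-C6 of length 1.91 Å at the transition state. The forecast of 2.03 Å for N8-C6 was 0.12 Å too long. For the other bond, the bromomethane has a C6-Br1 distance of 1.94 Å at the reactant end, and the transition state has C6-Br1 of length 2.50 Å at the transition state. The forecast of 2.47 Å for C6-Br1 turned out 0.03 Å too short. The potential mimics ωB97M-V in def2-TZVPD.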